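Which bonds have to be made and broken in `N#CCC1(CC#N)CC[C:6](=[O+:9][O-:1])[CH2:4]C1>>N#CCC1(CC#N)CC[C:6]([O:9][OH:1])=[CH:4]C1`? H4-O1 has to form and H4-C4 has to break. The step drawn here, read from left to right, is a 1,4-shift of a hydrogen from the syn alkyl group of a carbonyl oxide to its end oxygen. What are you looking at on the left? The reactant is a six-membered carbocycle with two cyanomethyl groups on one ring carbon and a carbonyl oxide on the ring carbon across from it. Take the reacting atoms in turn. C6 is that ring carbon, double-bonded to O9, which bears the formal positive charge, and O9 carries the end oxygen O1, which bears the formal negative charge. Where does H4 start? It stands on C4, a ring methylene carbon directly bonded to C6, and C4 carries one further hydrogen. What else changes in the drawing? C6-O9 drops to a single bond, and C4-C6 rises to a double bond. And the right-hand side? The product is a neutral ring alkene in which C6 bears a hydroperoxide group through O9 and C4 bears one remaining hydrogen. Gas phase, electronic energies, barriers from the reactant at its lowest located minimum; the geometries come from B3LYP-D3(BJ)/def2-SVP. +1.5 kcal/mol: by so much this step's barrier moves from B3LYP-D3(BJ)/def2-SVP, 14.7 kcal/mol, to B3LYP-D3(BJ)/def2-TZVP, 16.2 kcal/mol. In its class the 63 steps computed alike have a median move of +1.4 kcal/mol; between +0.6 kcal/mol and +1.8 kcal/mol fall eight of ten moves: this step lies inside that span. What carries over to a next step computed alike is the barrier at B3LYP-D3(BJ)/def2-SVP plus the class's median, with an allowance of 0.8 kcal/mol, as an estimate of the barrier at B3LYP-D3(BJ)/def2-TZVP: no fewer than eight of ten counted steps lay within the allowance. Left as it stands, this step's 14.7 kcal/mol at B3LYP-D3(BJ)/def2-SVP lies 1.5 kcal/mol from its barrier at B3LYP-D3(BJ)/def2-TZVP; the sum with the median, 16.1 kcal/mol, is 0.1 kcal/mol off, within the allowance. None of the 63 steps counted is this step.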